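`CCC[C:5]([CH:6]=[CH2:4])=[CH2:9].FC(F)[CH:8]=[O:3]`

A propyl chain sits on C5 of the diene `CCC[C:5]([CH:6]=[CH2:4])=[CH2:9]`, right next to the methylene end C9. The other end of the diene, the methylene carbon C4, is joined to C6, which carries only a hydrogen. In `FC(F)[CH:8]=[O:3]` a difluoromethyl group sits on the carbonyl carbon C8, and O3 is the carbonyl oxygen.

The step as drawn is `CCC[C:5]([CH:6]=[CH2:4])=[CH2:9].FC(F)[CH:8]=[O:3]>>CCC[C:5]1=[CH:6][CH2:4][O:3][C@@H:8](C(F)F)[CH2:9]1`.

As drawn, from left to right, this step is a hetero-Diels-Alder reaction of a diene with a heterodienophile.

Which atoms pair up? Two bonds form, C9-C8 and C4-O3, and they close a six-membered ring of C5, C6, C4, O3, C8 and C9. In that ring C5-C6 rises to a double bond, while C9-C5, C6-C4 and C8-O3 each drop to a single bond. The propyl chain stays on C5, and C8 becomes a stereocentre bearing the difluoromethyl group. At the saddle point the reacting atoms form a ring of six atoms, and the arrangement is exo, with the difluoromethyl group as the reference group.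

How high does that saddle point stand? Unless something else is named, barriers are counted from the separated molecules and given in electronic energy, in the gas phase, at ωB97M-V/def2-TZVP//B3LYP-D3(BJ)/def2-SVP. The step has a 17.0 kcal/mol barrier above the separated molecules, in electronic energy at ωB97M-V/def2-TZVP//B3LYP-D3(BJ)/def2-SVP in the gas phase.

Is that figure the same at other levels of theory, on the same structures? On the geometries optimised at B3LYP-D3(BJ)/def2-SVP, the saddle point's and those of the minima on both sides, the barrier in electronic energy above the separated molecules in the gas phase comes to 9.5 kcal/mol at B3LYP-D3(BJ)/def2-SVP, 7.8 kcal/mol at PBE0-D3(BJ)/def2-SVP, 12.5 kcal/mol at PBE0-D3(BJ)/def2-TZVP, 18.3 kcal/mol at ωB97X-D/def2-TZVP and 17.0 kcal/mol at ωB97M-V/def2-TZVP.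

How does each level compare with the one that produced the geometries? Taking that level as the reference, from B3LYP-D3(BJ)/def2-SVP to PBE0-D3(BJ)/def2-SVP//B3LYP-D3(BJ)/def2-SVP the barrier, counted from the separated molecules, falls by 1.7 kcal/mol; both barriers are in electronic energy in the gas phase. With the same functional in its other basis set, from B3LYP-D3(BJ)/def2-SVP to PBE0-D3(BJ)/def2-TZVP//B3LYP-D3(BJ)/def2-SVP the barrier, counted from the separated molecules, rises by 3.0 kcal/mol; both barriers are in electronic energy in the gas phase. Then, from B3LYP-D3(BJ)/def2-SVP to ωB97X-D/def2-TZVP//B3LYP-D3(BJ)/def2-SVP the barrier, counted from the separated molecules, rises by 8.8 kcal/mol; both barriers are in electronic energy in the gas phase.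

Does a continuum solvent move the barrier? For the first solvent, at B3LYP-D3(BJ)/def2-SVP, in electronic energy, a conductor-like polarizable continuum model of acetonitrile in place of the gas phase moves the barrier, counted from the separated molecules, by 0.3 kcal/mol: the two values count as about the same. Next, at B3LYP-D3(BJ)/def2-SVP, in electronic energy, the SMD (solvation model based on density) continuum model of acetonitrile in place of the gas phase moves the barrier, counted from the separated molecules, by 0.2 kcal/mol: the two values count as about the same. For the second solvent, at B3LYP-D3(BJ)/def2-SVP, in electronic energy, a conductor-like polarizable continuum model of toluene in place of the gas phase moves the barrier, counted from the separated molecules, by 0.2 kcal/mol: the two values count as about the same. Next, at B3LYP-D3(BJ)/def2-SVP, in electronic energy, the SMD (solvation model based on density) continuum model of toluene in place of the gas phase moves the barrier, counted from the separated molecules, by 0.2 kcal/mol: the two values count as about the same.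

Where does the step lead, once the ring is closed?

The step shows a -28.3 kcal/mol reaction energy between the minima at the two ends of the path, in electronic energy at B3LYP-D3(BJ)/def2-SVP in the gas phase.

It also shows a -31.3 kcal/mol reaction energy between the minima at the two ends of the path, in electronic energy at ωB97M-V/def2-TZVP//B3LYP-D3(BJ)/def2-SVP in the gas phase.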